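The question is what the barrier of the step `[OH-:6].C[N+:8](C)(C)[CH3:3]>>[OH:6][CH3:3].C[N:8](C)C` amounts to, from which starting point it is counted, and what it becomes at other levels of theory.

The drawn structures already say a good deal. O6 is the oxygen of hydroxide, `[OH-:6]`, with one hydrogen and a formal negative charge. The cation `C[N+:8](C)(C)[CH3:3]` has a formal positive charge on N8, and N8 carries four methyl groups. One of these methyl groups is C3, a carbon with three hydrogens and N8 as its sole heavy neighbour. O6-C3 forms and C3-N8 breaks. The products are neutral methanol, `CO`, and neutral trimethylamine, `CN(C)C`, so both formal charges disappear between the two sides.

The step drawn here, read from left to right, is a bimolecular nucleophilic substitution at an onium salt by an anion.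

From the structures alone, the forecaster reasoned that the two ions would start well apart and solvated. It thought that partly stripping the small, hard hydroxide of its solvation should cost energy. The forecaster expected the continuum to stabilise the more diffuse charge of the transition state less, and it expected this to push the barrier upward. For the overall change, the forecaster argued that a strong carbon-oxygen bond would replace a weaker carbon-nitrogen bond to a charged nitrogen. It expected the neutralisation of both charges to help, and it expected the lost continuum stabilisation of the ions to offset this in part. The forecaster concluded that the step should run downhill.

How high, then, is the climb? The setting, unless another is named: electronic energy, ωB97M-V/def2-TZVP//B3LYP-D3(BJ)/ma-def2-SVP (with p functions on hydrogen), a conductor-like polarizable continuum model of acetonitrile, with a barrier measured from the separated molecules; the geometries were optimised in that medium too. For the saddle point of this step, the calculation gives a barrier of 14.7 kcal/mol at ωB97M-V/def2-TZVP//B3LYP-D3(BJ)/ma-def2-SVP (with p functions on hydrogen) in a conductor-like polarizable continuum model of acetonitrile, in electronic energy, above the separated molecules. On the height of the climb, the blind forecast of 21.0 kcal/mol for the barrier in electronic energy above the separated molecules at ωB97M-V/def2-TZVP//B3LYP-D3(BJ)/ma-def2-SVP (with p functions on hydrogen) in a conductor-like polarizable continuum model of acetonitrile lies 6.3 kcal/mol over the calculated value.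

The separated molecules are one possible zero. The two partners also form a complex at the reactant end of the path, and that minimum is a starting point of its own. This second zero yields a barrier of 18.3 kcal/mol at ωB97M-V/def2-TZVP//B3LYP-D3(BJ)/ma-def2-SVP (with p functions on hydrogen) in a conductor-like polarizable continuum model of acetonitrile, in electronic energy, above the complex of the two partners. The same two zeros can be set side by side at the level of the geometries. Counted from the complex of the two partners the barrier in electronic energy at B3LYP-D3(BJ)/ma-def2-SVP (with p functions on hydrogen) in a conductor-like polarizable continuum model of acetonitrile is 2.4 kcal/mol higher than counted from the separated molecules. One caution: in a basis of this size each partner borrows the other's basis functions once the two are close, which lowers the complex and the transition state by a few kcal/mol against the separated molecules (basis-set superposition).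

Next comes the level of theory, with the structures kept fixed. One set of structures, the saddle point and the minima on both sides as optimised at B3LYP-D3(BJ)/ma-def2-SVP (with p functions on hydrogen), gives a barrier in electronic energy above the separated molecules in a conductor-like polarizable continuum model of acetonitrile of 18.4 kcal/mol at B3LYP-D3(BJ)/ma-def2-SVP (with p functions on hydrogen), 11.6 kcal/mol at B3LYP-D3(BJ)/def2-TZVP, 12.8 kcal/mol at PBE0-D3(BJ)/def2-TZVP and 14.7 kcal/mol at ωB97M-V/def2-TZVP.

Where does the step lead? The path ends with a -23.1 kcal/mol reaction energy at ωB97M-V/def2-TZVP//B3LYP-D3(BJ)/ma-def2-SVP (with p functions on hydrogen) in a conductor-like polarizable continuum model of acetonitrile, in electronic energy, between the minima at the two ends of the path. Beside it stands a -15.1 kcal/mol reaction energy at B3LYP-D3(BJ)/ma-def2-SVP (with p functions on hydrogen) in a conductor-like polarizable continuum model of acetonitrile, in electronic energy, between the minima at the two ends of the path. Last comes a -25.3 kcal/mol reaction energy at ωB97M-V/def2-TZVP//B3LYP-D3(BJ)/ma-def2-SVP (with p functions on hydrogen) in a conductor-like polarizable continuum model of acetonitrile, in electronic energy, between the separate, relaxed molecules of the two sides. The blind forecast of -46.0 kcal/mol for the reaction energy in electronic energy between the separate, relaxed molecules of the two sides at ωB97M-V/def2-TZVP//B3LYP-D3(BJ)/ma-def2-SVP (with p functions on hydrogen) in a conductor-like polarizable continuum model of acetonitrile lies 20.7 kcal/mol under the calculated value. The def2-TZVP basis has no diffuse functions, and so puts the hydroxide ion too high in energy. B3LYP-D3(BJ)/ma-def2-SVP has them, and is the better guide here: it gives this step an electronic reaction energy of -15.1 kcal/mol between the two ends of the path.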